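`[CH:8]#[N+:9][NH-:4].Fc1ccccc1C[C:7]#[CH:3]`

The question is what happens in the ring closure of `C#[N+][NH-]` with a terminal alkyne when the group on the alkyne's methylene carbon is changed from ethoxycarbonyl to 2-fluorophenyl.

Both reactions keep the same partner, `[CH:8]#[N+:9][NH-:4]`, with its chain of C8, N9 and N4, and both keep a terminal alkyne whose inner carbon is C7 and whose end carbon is C3. In both, two bonds form, C8-C7 and N4-C3, and the five-membered ring of the product closes. The 2-fluorophenyl member is drawn as `[CH:8]#[N+:9][NH-:4].Fc1ccccc1C[C:7]#[CH:3]>>Fc1ccccc1C[c:7]1[cH:8][n:9][nH:4][cH:3]1`, and the ethoxycarbonyl member as `[CH:8]#[N+:9][NH-:4].CCOC(=O)C[C:7]#[CH:3]>>CCOC(=O)C[c:7]1[cH:8][n:9][nH:4][cH:3]1`.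

The group that differs stands on the methylene carbon bonded to C7. That methylene carbon gains no bond and loses none. It sits next to C7, an atom that gains a bond, and the varied group lies beyond it, away from the reacting atoms.

Three things are open. How high is the barrier in each member? Does either new bond run in front of the other at the transition state? Where does each step end?

The setting, unless another is named: electronic energy, ωB97M-V/def2-TZVP//B3LYP-D3(BJ)/def2-SVP, the gas phase, with a barrier measured from the complex of the two partners. From the ethoxycarbonyl member to the 2-fluorophenyl member the barrier in electronic energy above the complex of the two partners at ωB97M-V/def2-TZVP//B3LYP-D3(BJ)/def2-SVP in the gas phase goes down by 2.4 kcal/mol, from 15.3 kcal/mol to 12.9 kcal/mol.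

Now the two transition states, bond by bond. The charges are IAO charges and the bond orders are of Wiberg's kind, in the IAO basis, at B3LYP-D3(BJ)/def2-SVP. C8-C7 is the new bond on the carbon that carries the methylene group, and N4-C3 is the new bond at the alkyne's end. How do these two stand against each other in each member? C8-C7 and N4-C3 are about equally far along at the transition state of the ethoxycarbonyl member, and at the transition state of the 2-fluorophenyl member, C8-C7 and N4-C3 are about equally far along. As for the position on the path, the transition state is early in both members. Member against member, the two members are about the same in the mean share of their change in bond order that the two forming bonds have made, the charge on C8, the charge on N4, the charge on C7, the charge on C3 and the synchronicity, all at the transition state.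

Each step ends at the new ring with the varied group still on its methylene carbon, `Fc1ccccc1Cc1cn[nH]c1` and `CCOC(=O)Cc1cn[nH]c1`. For the energy between the two ends of the path, the reaction energy in electronic energy between the minima at the two ends of the path at ωB97M-V/def2-TZVP//B3LYP-D3(BJ)/def2-SVP in the gas phase for the 2-fluorophenyl member, -106.0 kcal/mol, is lower than that for the ethoxycarbonyl member, -104.5 kcal/mol.

One more pair of barriers remains for comparison. The calculation then shows a barrier of 14.6 kcal/mol in electronic energy above the complex of the two partners at B3LYP-D3(BJ)/def2-SVP in the gas phase for the ethoxycarbonyl member, beside a barrier of 10.9 kcal/mol in electronic energy above the complex of the two partners at B3LYP-D3(BJ)/def2-SVP in the gas phase for the 2-fluorophenyl member.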